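`C/[CH:6]=[CH:5]/[CH:9]=[CH:8]/C=O.C[N:2]=[O:7]`

Each diene carries a methyl group on C6 and a carbonyl group on C8, the two ends of its chain of four carbon atoms. The formyl member is `C/[CH:6]=[CH:5]/[CH:9]=[CH:8]/C=O` and the acetyl member is `CC(=O)/[CH:8]=[CH:9]/[CH:5]=[CH:6]/C`. Both meet the same small molecule, `C[N:2]=[O:7]`, with N2 joined to O7 and a methyl group on N2.

Which atoms are touched? As drawn, the step is `C/[CH:6]=[CH:5]/[CH:9]=[CH:8]/C=O.C[N:2]=[O:7]>>C[C@@H:6]1[CH:5]=[CH:9][C@H:8](C=O)[N:2](C)[O:7]1`. C8-N2 and C6-O7 form, and a ring of six atoms closes, with C9-C5 as its double bond. The acetyl member closes the same ring in `CC(=O)[C@H]1C=C[C@@H](C)ON1C`.

Where does the change sit? The group that varies stands on C8, an atom that gains a bond: the formyl group in one member, the acetyl group in the other. The two groups differ in what the carbonyl carbon bears, a hydrogen or a methyl group. C6 and its methyl group lie at the other end of the diene.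

What should that change do to the barrier? The forecaster reasoned that the methyl of the acetyl group would donate slightly more than the aldehyde hydrogen and make the diene marginally richer. That should speed the acetyl member slightly. The forecaster pictured the same methyl close to the hydrogen on C9. It would twist the carbonyl group slightly out of plane and weaken its conjugation. The forecaster mistakenly took the formyl group to stay coplanar and conjugated all along the path, though that conjugation is lost once C8 becomes saturated. The forecaster judged the cost of the acetyl group to outweigh its donation. The forecaster concluded that the formyl member would have the lower barrier, and it guessed a size for the gap.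

In the calculation, barriers are counted from the separated molecules; unless something else is named they are given in electronic energy, in the gas phase, at ωB97M-V/def2-TZVP//B3LYP-D3(BJ)/def2-SVP. The members are compared by their exo transition states, and the endo ones are left out. The blind forecast that the formyl member would have the lower barrier does not hold: the barrier in electronic energy above the separated molecules at ωB97M-V/def2-TZVP//B3LYP-D3(BJ)/def2-SVP in the gas phase for the acetyl member, 18.8 kcal/mol, is lower than that for the formyl member, 20.0 kcal/mol.

Now the size of the effect. The barrier in electronic energy above the separated molecules at ωB97M-V/def2-TZVP//B3LYP-D3(BJ)/def2-SVP in the gas phase of the acetyl member lies 1.2 kcal/mol below that of the formyl member. The blind forecast of 1.3 kcal/mol for the gap by which the formyl member would lie below the other, both barriers taken in electronic energy above the separated molecules at ωB97M-V/def2-TZVP//B3LYP-D3(BJ)/def2-SVP in the gas phase, came out 2.5 kcal/mol too large.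

What do the transition states look like? The charges are IAO charges and the bond orders are of Wiberg's kind, in the IAO basis, at B3LYP-D3(BJ)/def2-SVP. The varied group stands on C8. The next bond to ask about is C8-N2, and beside it C6-O7, the other new bond of the ring. At the transition state of the formyl member, C6-O7 and C8-N2 are about equally far along, and C8-N2 and C6-O7 are about equally far along at the transition state of the acetyl member.

Where on the path do the two saddle points stand? The transition state is central in both members.

How do the two members compare at the reacting atoms? The two members are about the same in the mean share of their change in bond order that the two forming bonds have made, the charge on C8, the charge on C6, the charge on N2, the charge on O7 and the synchronicity, all at the transition state.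

Where does each member end? The closed ring comes with a reaction energy for the formyl member of -30.2 kcal/mol in electronic energy between the separate, relaxed molecules of the two sides at ωB97M-V/def2-TZVP//B3LYP-D3(BJ)/def2-SVP in the gas phase. The step ends for the other member with a reaction energy for the acetyl member of -31.2 kcal/mol in electronic energy between the separate, relaxed molecules of the two sides at ωB97M-V/def2-TZVP//B3LYP-D3(BJ)/def2-SVP in the gas phase.

And the barriers at the level of the geometries? The barrier in electronic energy above the separated molecules at B3LYP-D3(BJ)/def2-SVP in the gas phase for the formyl member, 11.3 kcal/mol, and that for the acetyl member, 10.3 kcal/mol, are about the same.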